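Given `COC(=O)C[N+:4](=[CH2:5])[O-:7].O=C1OC[CH:3]=[CH:8]1>>COC(=O)C[N:4]1[CH2:5][C@H:8]2C(=O)OC[C@H:3]2[O:7]1`, which bonds change, and how high is the barrier?

Two bonds have to be made, C5-C8 and O7-C3, and two drawn double bonds give way: C5-N4 drops to a single bond, and C8-C3 drops to a single bond.

Let's read the partners one at a time. In the nitrone `COC(=O)C[N+:4](=[CH2:5])[O-:7]`, N4 bears a formal plus charge. It is double-bonded to C5, a methylene end, and single-bonded to O7, which bears a formal minus charge. The third group on N4 is a methylene carrying the ester group, and the drawn changes leave that arm alone. The atoms C5, N4 and O7 make a chain of three, and its two ends are C5 and O7.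

The other partner, `O=C1OC[CH:3]=[CH:8]1`, is a lactone with a five-membered ring: the carbonyl carbon, the ring oxygen, a ring methylene, C3 and C8. C3 and C8 are the two carbons of the ring's double bond. C8 stands next to the carbonyl carbon, and C3 stands next to the ring methylene.

Now connect the ends of the chain to that double bond. The methylene end C5 joins C8, the carbon beside the carbonyl group, and the oxygen O7 joins C3. C5-C8 and O7-C3 form in the same step. The transition state of this step is exo, and there the reacting atoms form a ring of five atoms.

The result is `COC(=O)C[N:4]1[CH2:5][C@H:8]2C(=O)OC[C@H:3]2[O:7]1`. Its new five-membered ring runs through N4, C5, C8, C3 and O7, and it is fused to the lactone, with C3 and C8 as the shared atoms. N4 and O7 bear no formal charge in this structure, and C3 and C8 are drawn as stereocentres.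

How high is the barrier to reach that structure?

No structure was relaxed in a solvent: each number there rests on single points at the gas-phase geometries and is set against the gas phase; energies are electronic, at B3LYP-D3(BJ)/def2-SVP, the barrier counted from the complex of the two partners; 0.5 kcal/mol or less counts as about the same.

For this step the calculation finds a barrier of 12.2 kcal/mol in the gas phase.

Acetonitrile raises the barrier by 0.4 kcal/mol in the conductor-like model and raises it by 0.3 kcal/mol in SMD: both count as about the same as in the gas phase.

Toluene raises the barrier by 0.2 kcal/mol in the conductor-like model and raises it by 0.3 kcal/mol in SMD: both count as about the same as in the gas phase.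

Between the two solvents in the conductor-like model the barrier differs by 0.2 kcal/mol, which counts as about the same.

By charge is meant the IAO charge.

The labelled atoms are C3 and C8 of the lactone's double bond and N4, C5 and O7 of the nitrone, and at them C5-C8 and O7-C3 form, and C5-N4 and C8-C3 each drop to a single bond.

The labelled atoms bear 0.26 e less charge, whatever its sign, at the transition state than at the reactant end of the path.

Of every 100 steps computed alike whose labelled atoms bear over 0.10 e less charge, signs aside, at the transition state, acetonitrile in the conductor-like model lowers the barrier in 31, leaves it about the same in 36 and raises it in 33: this step is one of the 36 with about the same barrier; in SMD acetonitrile leaves this step's barrier about the same.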